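`C1CC1[NH2+:9][BH3-:7].O=[C:1]=[O:5]`

Start with the nitrogen, N9. It carries a cyclopropyl group, two hydrogens and the boron, B7. B7 carries three hydrogens, and its only other neighbour is N9. This is the amine-borane `C1CC1[NH2+:9][BH3-:7]`, drawn with a formal plus on N9 and a formal minus on B7. One hydrogen on N9 is named H9 and one on B7 is named H7. The cyclopropyl group stands directly on N9, and its ring has three carbons. The partner is carbon dioxide, `O=[C:1]=[O:5]`, a central carbon C1 with two doubly bonded oxygens, one of them labelled O5. The step as drawn is `C1CC1[NH2+:9][BH3-:7].O=[C:1]=[O:5]>>C1CC1[NH:9][BH2:7].O=[CH:1][OH:5]`.

Follow the two named hydrogens. H9 starts on N9 and ends on O5. H7 starts on B7 and ends on C1. Carbon dioxide becomes formic acid, `O=[CH:1][OH:5]`, where C1 holds the former H7, O5 and the other oxygen, and O5 holds the former H9. The amine-borane gives `[BH2:7][NH:9]C1CC1`, with one hydrogen left on N9 and two left on B7. Neither atom has a formal charge in that product. B7 and N9 stay bonded to each other, drawn with a single line on both sides of the arrow, and the cyclopropyl group stays on N9. None of the ring's bonds is among those that change. So two bonds to hydrogen break and two form, all in the same step, with one carbon dioxide taking both hydrogens. What does that exchange cost?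

No structure was relaxed in a solvent: each number there rests on single points at the gas-phase geometries and is set against the gas phase; energies are electronic, at B3LYP-D3(BJ)/def2-SVP, the barrier counted from the complex of the two partners; 0.5 kcal/mol or less counts as about the same. The calculation gives this step a barrier of 21.1 kcal/mol in the gas phase. With the conductor-like model, acetonitrile raises the barrier by 1.7 kcal/mol; toluene raises it by 1.0 kcal/mol. With SMD, acetonitrile raises the barrier by 2.8 kcal/mol; toluene raises it by 0.8 kcal/mol. Between the conductor-like model and SMD the barrier differs most for acetonitrile: by 1.1 kcal/mol, SMD's being the higher. The charges are IAO charges. The named atoms are C1 and O5 of carbon dioxide and N9, B7, H9 and H7 of the amine-borane: H9-O5 forms, H7-C1 forms, H9-N9 breaks, B7-H7 breaks, and C1-O5 drops to a single bond. The named atoms bear 0.29 e less charge, whatever its sign, at the transition state than at the reactant end of the path. Of every 100 steps computed alike whose named atoms bear over 0.10 e less charge, signs aside, at the transition state, acetonitrile in the conductor-like model lowers the barrier in 31, leaves it about the same in 35 and raises it in 34: this step is one of the 34 with the higher barrier; in SMD acetonitrile raises this step's barrier.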